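The first look goes to the step as drawn, `CC(=O)OC[C:9]1=[C:4](C#N)[C@@H:5]2O[C@H:2]1[CH:6]=[CH:1]2>>CC(=O)OC[c:9]1[c:4](C#N)[cH:5]o[cH:2]1.[CH:1]#[CH:6]`. The forecaster thought of the reactant as an oxygen-bridged bicyclic diene that would shed a two-carbon bridge as acetylene and leave a furan. In the drawing the oxygen joins the bridgeheads C2 and C5. One two-carbon bridge is the C1-C6 double bond, with C6 attached to C2 and C1 attached to C5. The other is the C4-C9 double bond, where C4 bears the cyano group and C9 bears the methylene group of the ester. Two bonds break, C5-C1 and C2-C6. What stays behind is the five-membered ring of C2, C9, C4, C5 and the oxygen, with both substituents still in place, and C1 and C6 leave as acetylene. The step drawn here, read from left to right, is a retro-Diels-Alder loss of an alkyne from a 7-oxanorbornadiene to a furan.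

The height of the barrier was the forecaster's next question, and it reasoned that the ring would become conjugated through the oxygen. The oxygen bridge should weaken the bridgehead bonds, and the stabilisation of the forming furan should be felt already at the transition state. The cyano group on C4 should pull electron density from the emerging diene and lower the barrier slightly further. The ester group was expected to stand aside as a remote spectator. The forecaster concluded that the barrier would be much lower than for the all-carbon analogue.

The forecaster assumed that both bonds would break nearly synchronously. Each bond should stretch to the length typical of a pericyclic bond-breaking. C5-C1 should be a little more advanced because the cyano group should stabilise the partial charge developing at that end. C2-C6 was expected to lag marginally. The forecaster pictured both bonds as partly broken and the ring as partly furan-like, with acetylene still bent. It concluded that the transition state would be central.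

The calculation takes these questions in turn. Energies are given in electronic energy at ωB97M-V/def2-TZVP//B3LYP-D3(BJ)/def2-SVP in the gas phase, unless something else is named, and a barrier is counted from the reactant at its lowest located minimum. For the step as a whole, the calculation has an 18.4 kcal/mol reaction energy in electronic energy between the separate, relaxed molecules of the two sides at ωB97M-V/def2-TZVP//B3LYP-D3(BJ)/def2-SVP in the gas phase. The medium is the first thing to settle for the climb. Going from the gas phase to a conductor-like polarizable continuum model of toluene at B3LYP-D3(BJ)/def2-SVP, in electronic energy, moves the barrier, counted from the reactant at its lowest located minimum, by 0.2 kcal/mol, which counts as about the same, and going from the gas phase to a conductor-like polarizable continuum model of acetonitrile at B3LYP-D3(BJ)/def2-SVP, in electronic energy, moves the barrier, counted from the reactant at its lowest located minimum, by 0.4 kcal/mol, which counts as about the same. Going from the gas phase to the SMD (solvation model based on density) continuum model of toluene at B3LYP-D3(BJ)/def2-SVP, in electronic energy, raises the barrier, counted from the reactant at its lowest located minimum, by 1.9 kcal/mol, and going from the gas phase to the SMD (solvation model based on density) continuum model of acetonitrile at B3LYP-D3(BJ)/def2-SVP, in electronic energy, raises the barrier, counted from the reactant at its lowest located minimum, by 1.8 kcal/mol. The choice of method comes second. With the saddle point and the minima on both sides kept as optimised at B3LYP-D3(BJ)/def2-SVP, the barrier in electronic energy above the reactant at its lowest located minimum in the gas phase comes to 38.3 kcal/mol at B3LYP-D3(BJ)/def2-SVP, 40.7 kcal/mol at B3LYP/6-31G(d), 40.2 kcal/mol at B3LYP-D3(BJ)/6-31G(d), 40.0 kcal/mol at M06-2X/def2-TZVP and 43.3 kcal/mol at ωB97M-V/def2-TZVP. The blind forecast of 33.0 kcal/mol for the barrier in electronic energy above the reactant at its lowest located minimum at ωB97M-V/def2-TZVP//B3LYP-D3(BJ)/def2-SVP in the gas phase was 10.3 kcal/mol too low.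

Attention now turns to the two breaking bonds. The optimised structures show a C5-C1 distance of 1.55 Å at the reactant end of the path and a C5-C1 distance of 2.07 Å at the transition state. The forecast of 2.25 Å for C5-C1 was 0.18 Å too long. For the other bond the same structures have a C2-C6 distance of 1.55 Å at the reactant end of the path and a C2-C6 distance of 2.24 Å at the transition state. The forecast of 2.20 Å for C2-C6 was 0.04 Å too short, which counts as a hit.

How far the bonds have come is a matter of bond order. By bond order is meant the Wiberg bond order in the IAO basis, by charge the IAO charge, at B3LYP-D3(BJ)/def2-SVP. For the breaking pair the transition state shows a bond order of 0.43 for C5-C1 at the transition state and a bond order of 0.34 for C2-C6. Within the five-membered ring the transition state has a bond order of 1.23 for C5-C4, a bond order of 1.32 for C9-C2 and a bond order of 1.41 for C4-C9. The leaving two-carbon unit has a bond order of 2.49 for C6-C1. In terms of progress, C5-C1 has covered 56% of the way to its product bond order, and C2-C6 has covered 65% of the way to its product bond order. The forecast that C5-C1 would be the more advanced bond does not hold: C2-C6 is ahead. The two breaking bonds have made 60% of their change in bond order on average. The blind forecast that the transition state would be central does not hold: the transition state is late.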